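In `CS(=O)(=O)[N:1]=[N+:5]=[N-:2].CC(=O)O[CH:3]=[CH2:6]>>CC(=O)O[C@@H:3]1[N:2]=[N:5][N:1](S(C)(=O)=O)[CH2:6]1` the bonds to be made are N1-C6 and N2-C3. Read from the drawn structures, C6-C3 drops to a single bond and N1-N5 drops to a single bond, while the methylsulfonyl group stays on N1 and the acetoxy group stays on C3. The atoms C3, C6, N1, N5 and N2 end up joined in a ring of five atoms. The step drawn here, read from left to right, is a 1,3-dipolar cycloaddition of an azide to an alkene.

This step passes over a saddle point, and that saddle point has one geometry. How high does it stand? Which number does the word barrier stand for once the zero, the kind of energy, the level of theory and the medium have each been chosen, and how far apart do those numbers lie?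

Unless something else is named, barriers are counted from the separated molecules and given in electronic energy, in the gas phase, at ωB97M-V/def2-TZVP//B3LYP-D3(BJ)/def2-SVP. The starting figure is a 21.1 kcal/mol barrier at ωB97M-V/def2-TZVP//B3LYP-D3(BJ)/def2-SVP in the gas phase, in electronic energy, above the separated molecules. That figure holds the bare electronic energy alone, and each following kind of energy takes in further terms. With zero-point energy included, the calculation arrives at a 22.2 kcal/mol barrier at ωB97M-V/def2-TZVP//B3LYP-D3(BJ)/def2-SVP in the gas phase, in electronic energy with zero-point energy, above the separated molecules. Enthalpy comes next, with a 21.6 kcal/mol barrier at ωB97M-V/def2-TZVP//B3LYP-D3(BJ)/def2-SVP in the gas phase, in enthalpy, above the separated molecules. The free energy of activation is the difference in Gibbs free energy between the transition state and the reactants in their chosen standard state, the quantity that enters the rate constant in transition-state theory. For this saddle point the free energy comes out as a 35.0 kcal/mol barrier at ωB97M-V/def2-TZVP//B3LYP-D3(BJ)/def2-SVP in the gas phase, in free energy (harmonic, 1 atm), above the separated molecules. A change in the treatment of the low modes brings a 36.0 kcal/mol barrier at ωB97M-V/def2-TZVP//B3LYP-D3(BJ)/def2-SVP in the gas phase, in free energy (low modes after Grimme, 1 atm), above the separated molecules. A change of standard state brings a 33.1 kcal/mol barrier at ωB97M-V/def2-TZVP//B3LYP-D3(BJ)/def2-SVP in the gas phase, in free energy (harmonic, 1 M), above the separated molecules for the first treatment and a 34.1 kcal/mol barrier at ωB97M-V/def2-TZVP//B3LYP-D3(BJ)/def2-SVP in the gas phase, in free energy (low modes after Grimme, 1 M), above the separated molecules for the second.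

Now the geometries stay fixed and the method for the electronic energy changes. With the saddle point and the minima on both sides kept as optimised at B3LYP-D3(BJ)/def2-SVP, the barrier in electronic energy above the separated molecules in the gas phase comes to 14.8 kcal/mol at B3LYP-D3(BJ)/def2-SVP, 14.9 kcal/mol at PBE0-D3(BJ)/def2-SVP, 19.5 kcal/mol at ωB97X-D/def2-SVP, 23.5 kcal/mol at ωB97X-D/def2-TZVP and 21.1 kcal/mol at ωB97M-V/def2-TZVP. Each of these can be set against the level at which the geometries were optimised. Taking the levels in turn, set against B3LYP-D3(BJ)/def2-SVP, PBE0-D3(BJ)/def2-SVP//B3LYP-D3(BJ)/def2-SVP moves the barrier, counted from the separated molecules, by 0.1 kcal/mol: the two values count as about the same; both barriers are in electronic energy in the gas phase. Next, set against B3LYP-D3(BJ)/def2-SVP, ωB97X-D/def2-SVP//B3LYP-D3(BJ)/def2-SVP raises the barrier, counted from the separated molecules, by 4.7 kcal/mol; both barriers are in electronic energy in the gas phase. Finally, set against B3LYP-D3(BJ)/def2-SVP, ωB97X-D/def2-TZVP//B3LYP-D3(BJ)/def2-SVP raises the barrier, counted from the separated molecules, by 8.7 kcal/mol; both barriers are in electronic energy in the gas phase.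

The medium is the last setting to change, and four shifts remain. To begin with, going from the gas phase to a conductor-like polarizable continuum model of acetonitrile at B3LYP-D3(BJ)/def2-SVP, in electronic energy, raises the barrier, counted from the separated molecules, by 1.1 kcal/mol. Next, going from the gas phase to the SMD (solvation model based on density) continuum model of acetonitrile at B3LYP-D3(BJ)/def2-SVP, in electronic energy, moves the barrier, counted from the separated molecules, by 0.8 kcal/mol: the two values count as about the same. Then, going from the gas phase to a conductor-like polarizable continuum model of toluene at B3LYP-D3(BJ)/def2-SVP, in electronic energy, moves the barrier, counted from the separated molecules, by 0.7 kcal/mol: the two values count as about the same. Finally, going from the gas phase to the SMD (solvation model based on density) continuum model of toluene at B3LYP-D3(BJ)/def2-SVP, in electronic energy, lowers the barrier, counted from the separated molecules, by 1.1 kcal/mol.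

What remains is where the step leads, the ring `CC(=O)O[C@H]1CN(S(C)(=O)=O)N=N1`. The step has a -16.1 kcal/mol reaction energy at B3LYP-D3(BJ)/def2-SVP in the gas phase, in electronic energy, between the minima at the two ends of the path. It has a -23.1 kcal/mol reaction energy at ωB97M-V/def2-TZVP//B3LYP-D3(BJ)/def2-SVP in the gas phase, in electronic energy, between the minima at the two ends of the path.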